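`O=C1CC[N+:6](=[CH2:3])[N-:2]1.COB(OC)[C:8]#[CH:5]>>COB(OC)[C:8]1=[CH:5][N:2]2C(=O)CC[N:6]2[CH2:3]1`

`O=C1CC[N+:6](=[CH2:3])[N-:2]1.C[Si](C)(C)[C:8]#[CH:5]>>C[Si](C)(C)[C:8]1=[CH:5][N:2]2C(=O)CC[N:6]2[CH2:3]1`

Taken from left to right as drawn, each of the two reactions is a 1,3-dipolar cycloaddition of an azomethine imine to an alkyne.

One group separates the two reactions: the dimethoxyboryl member carries a dimethoxyboryl group on the alkyne carbon C8, and the trimethylsilyl member carries a trimethylsilyl group on that same carbon. On the left-hand side of each reaction stand two molecules. One, common to both members, is a five-membered ring with a carbonyl group next to N2; it has a negative charge on N2, a positive charge on N6, and a methylene end, C3, double-bonded to N6. The other is the terminal alkyne, with hydrogen on C5 and the group on C8. On the right-hand side stands one molecule: two five-membered rings fused along the N2-N6 bond, with the formal charges gone. The new ring holds N2, C5, C8, C3 and N6. In both members two bonds form, C3-C8 and N2-C5. C3-N6 drops to a single bond, and C8-C5 drops from a triple to a double bond. The changed group sits directly on an atom whose bonds change, on each side: on the alkyne end C8 at the left, and on the ring carbon C8 at the right, where C8 is joined to C3 and double-bonded to C5.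

A reaction energy is, for both members, the difference between the separate, relaxed molecules of the two sides, left-hand side subtracted from right-hand side; the four numbers rest on the structures optimised at B3LYP-D3(BJ)/def2-SVP, on which the harmonic frequencies are computed at the same level; two reaction energies within 1.0 kcal/mol of each other are too close to call; otherwise the more negative one is named as the lower; only the kind of energy changes; level and medium stay B3LYP-D3(BJ)/def2-SVP and the gas phase; the conditions behind a free energy are an ideal gas at 1 atm for each molecule, and 298.15 K; where two molecules become one, the free motion of two is traded for vibration in one, and the entropy so lost puts the reaction energy in free energy above the electronic one.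

In electronic energy the reaction energy of the dimethoxyboryl member is -58.9 kcal/mol and that of the trimethylsilyl member -56.1 kcal/mol, so that the dimethoxyboryl member lies 2.8 kcal/mol lower.

For the reaction energy in free energy the calculation returns -39.9 kcal/mol for the dimethoxyboryl member and -38.5 kcal/mol for the trimethylsilyl member: the dimethoxyboryl member is lower in reaction energy by 1.4 kcal/mol.

The difference, the trimethylsilyl member's reaction energy less the dimethoxyboryl member's, is itself a reaction energy: that of a formal exchange, the trimethylsilyl member's reaction run forwards and the dimethoxyboryl member's run backwards.

Between electronic energy and free energy the shifts in reaction energy are +19.0 kcal/mol for the dimethoxyboryl member, +17.6 kcal/mol for the trimethylsilyl member; with its sign, the difference is +2.8 kcal/mol before and +1.4 kcal/mol after the change, 1.4 kcal/mol apart.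

From 257 reactions of this class 263 pairs were formed and counted: signs aside, the median is 18.0 kcal/mol for a reaction energy's shift and 0.5 kcal/mol for a difference's change, and 1.0 kcal/mol bounds the change in eight pairs out of ten; a lower member is named in electronic energy in 197 pairs; in free energy that member stays lower in 194, gives way in none, and the call is too close in 3; this pair is one of the pairs counted for the class.

If a further pair from the class is to be judged, the difference in electronic energy serves as the estimate in free energy, to within 1.0 kcal/mol eight times out of ten; the lower member stays the lower in 194 of 197 pairs that can be ranked; single reaction energies are shifted at least twice as much, 18.0 kcal/mol against 0.5 kcal/mol in the median; the accuracy of the harmonic treatment is not what these counts test.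

For this pair the rule is off by 1.4 kcal/mol, a miss outside the 1.0 kcal/mol that covers eight pairs in ten; and the dimethoxyboryl member keeps the lower reaction energy from electronic energy to free energy.

How often such an estimate holds was counted on some computed cases of the class; for further cases it may hold less often.

With the geometries unchanged, a better level, ωB97M-V/def2-TZVP, gives electronic reaction energies of -56.3 kcal/mol for the dimethoxyboryl member and -53.1 kcal/mol for the trimethylsilyl member.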